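Along what path does the step `COC[C@@]1(C(=O)OC)C[C@@H:1]2[N:4]=[N:6][C@@:7]1(C)[N:5]=[N:9]2>>COC[C@@]1(C(=O)OC)C[CH:1]=[N:4][N:6]=[C:7]1C.[N:9]#[N:5]` run, and how high is its barrier?

C7 carries a methyl group, and next to it stands the ring carbon that bears the ester group and the methoxymethyl group. C1 carries one hydrogen, and next to it stands a methylene carbon. Three bridges join C1 and C7: N4 and N6 doubly bonded to each other, N9 and N5 doubly bonded to each other, and the two carbons just named.

The step drawn here, read from left to right, is a retro-Diels-Alder loss of dinitrogen from the bicyclic adduct of an azine and an alkene.

Two bonds break, C7-N5 and N9-C1. N5-N9 becomes the triple bond of dinitrogen, C7-N6 rises to a double bond, C1-N4 rises to a double bond, and N4-N6 drops to a single bond.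

The forecaster reasoned that the loss of dinitrogen should be strongly downhill and that the transition state should come early. The forecaster expected C7-N5 to loosen before N9-C1, since the fully substituted C7 should carry partial radical or cationic character better. It reasoned that a single transition state with no intermediate should result, since no diradical or zwitterion would be stabilised enough to form a minimum. The forecaster judged the height of the barrier from the large exothermicity and the concerted loss of a very stable molecule.

Barriers are counted from the minimum at the reactant end of the path; unless something else is named they are given in electronic energy, in the gas phase, at B3LYP-D3(BJ)/def2-SVP. By bond order is meant the Wiberg bond order in the IAO basis, by charge the IAO charge.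

How many stages does the path have? The blind forecast that the path would run in one stage holds: the path has a single stage.

Where does the transition state lie? The transition state lies at 30% of the stretch of the path in which the bonds change. At that point the atoms to look at are C7, N5, N9 and C1: at 30% of the stretch of the path in which the bonds change the electronic energy at B3LYP-D3(BJ)/def2-SVP in the gas phase is 9.8 kcal/mol above the minimum at the reactant end of the path, with C7-N5 at 1.84 Å (bond order 0.54), N9-C1 at 1.79 Å (0.58). The calculation gives a 9.8 kcal/mol barrier in electronic energy above the minimum at the reactant end of the path at B3LYP-D3(BJ)/def2-SVP in the gas phase. Beside it stands a 12.4 kcal/mol barrier in electronic energy above the minimum at the reactant end of the path at ωB97M-V/def2-TZVP//B3LYP-D3(BJ)/def2-SVP in the gas phase. On the height of the barrier, the blind forecast of 27.0 kcal/mol for the barrier in electronic energy above the minimum at the reactant end of the path at B3LYP-D3(BJ)/def2-SVP in the gas phase came out 17.2 kcal/mol too high. The blind forecast that the transition state would be early does not hold: judged by how far the bond changes have come, the transition state is central.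

Do C7-N5 and N9-C1 change together or one after the other? The forecast that C7-N5 would change before N9-C1 along the path does not hold: along the path C7-N5 and N9-C1 change together. C7-N5 reaches half of its change at 34% of the stretch of the path in which the bonds change, and N9-C1 reaches half of its change at 36% of that stretch.

Look now at C7-N5 and N9-C1 once more: at 100% of the stretch of the path in which the bonds change the electronic energy at B3LYP-D3(BJ)/def2-SVP in the gas phase is 20.1 kcal/mol below the minimum at the reactant end of the path, with C7-N5 at 2.43 Å (bond order 0.05), N9-C1 at 2.50 Å (0.05). At 100% of that stretch the path is not yet at its end: the energy there lies 15.2 kcal/mol above the minimum at the product end of the path. The step has a reaction energy of -35.3 kcal/mol in electronic energy between the minima at the two ends of the path at B3LYP-D3(BJ)/def2-SVP in the gas phase.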